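What has to be made and broken between the labelled atoms in `CC(=O)[N-:7][N+:9](C)=[CH2:1].O=[N+]([O-])[CH:6]=[CH2:3]>>CC(=O)[N:7]1[N:9](C)[CH2:1][C@H:6]([N+](=O)[O-])[CH2:3]1`?

Two bonds have to be made, C1-C6 and N7-C3. The step drawn here, read from left to right, is a 1,3-dipolar cycloaddition of an azomethine imine to an alkene. Nothing has to be broken outright. C1-N9 drops to a single bond, and C6-C3 drops to a single bond as well.

Now take the molecules one at a time. On the left stands `[CH2:1]=[N+:9](C)[N-:7]C(C)=O`. Its N9 carries a formal positive charge, a methyl group and a double bond to the methylene carbon C1. Its N7 carries a formal negative charge and an acetyl group, and a single bond joins N7 to N9. Beside it stands `[CH2:3]=[CH:6][N+](=O)[O-]`, an alkene with a nitro group and one hydrogen on C6 and a methylene end at C3.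

The new bond C1-C6 joins the methylene carbon of the one molecule to the nitro-bearing carbon of the other. N7-C3 joins the negatively charged nitrogen to the methylene end of the alkene. On the right stands `CC(=O)[N:7]1[CH2:3][C@@H:6]([N+](=O)[O-])[CH2:1][N:9]1C`, a five-membered ring of N7, N9, C1, C6 and C3. There, N7 and N9 carry no formal charge, and C6 is a stereocentre with the configuration as drawn.

One set of geometries, optimised at B3LYP-D3(BJ)/def2-SVP, serves both levels; the energies are electronic, in the gas phase; each reaction energy is taken between the separate, relaxed molecules of the two sides. This step's reaction energy is -46.7 kcal/mol at M06-2X/def2-TZVP and -49.1 kcal/mol at ωB97M-V/def2-TZVP; that is a shift of -2.4 kcal/mol. Within the class, over 238 counted steps, the same change of level shifts the reaction energy by -2.9 kcal/mol in the median, by -3.4 kcal/mol to -2.3 kcal/mol in eight of ten; this step is among those counted and lies inside that span. On a further step of the class, take 2.9 kcal/mol off its reaction energy at M06-2X/def2-TZVP to estimate the one at ωB97M-V/def2-TZVP, allowing 0.6 kcal/mol (how far that span reaches from its median); the margin tells how well the one level can stand in for the other in this class, not how accurate either is. This step by the rule: -46.7 kcal/mol less 2.9 kcal/mol comes to -49.6 kcal/mol; the calculation at ωB97M-V/def2-TZVP has -49.1 kcal/mol, a gap of 0.5 kcal/mol, inside the margin.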